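We start with what sits on the reacting atoms in `[Cl:3][C:9][Cl:7].CC(C)(c1cccc([N+](=O)[O-])c1)[C:2]#[CH:5]>>CC(C)(c1cccc([N+](=O)[O-])c1)[C:2]1=[CH:5][C@@:9]1([Cl:3])[Cl:7]`. On the left of the board, C9 carries two chlorines, Cl3 and Cl7, and nothing else. In the second molecule, C2 and C5 share a triple bond. C5 is the terminal carbon and carries one hydrogen. C2 carries a quaternary carbon, and that carbon bears two methyl groups and an aryl ring with a nitro group on it. Partner A is `[Cl:3][C:9][Cl:7]`, which bears Cl3, Cl7 and C9, and partner B is `[CH:5]#[C:2]C(C)(C)c1cccc([N+](=O)[O-])c1`, which bears C2 and C5. As drawn, from left to right, this step is an addition of a singlet carbene to an alkyne (a cyclopropene forms).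

What has to change? Two bonds form, C9-C5 and C9-C2. The triple bond C5-C2 ends as the double bond of the product, and the product as drawn holds a three-membered ring. The two ends of the triple bond carry different groups, so the drawing leaves us a question: how does C9 meet them?

The forecaster reasoned that the two chlorines would make C9 strongly electrophilic. It expected C9 to bond first to C5, the open terminal carbon. The forecaster reasoned that attack there would place developing positive character on C2, and that the tertiary alkyl group could stabilize it. The large group on C2 should also push C9 away from that end. So C9-C5 should be the shorter distance at the transition state, and it should be the bond further along. The forecaster judged that the electrons of a triple bond would be tightly held, and it expected a real barrier above the complex.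

Now we turn to the calculation. The path runs in one stage. The optimised saddle point has C9-C5 at 2.61 Å and C9-C2 at 2.15 Å at the transition state. The forecast of 2.20 Å for C9-C5 is 0.41 Å shorter than the calculated value. The forecast of 2.60 Å for C9-C2 is 0.45 Å longer than the calculated value. At the close of the path, the ring has C9-C5 measuring 1.46 Å at the product end of the path and C9-C2 measuring 1.46 Å.

How far have these bonds come at the saddle point? For this question, by bond order is meant the Wiberg bond order in the IAO basis, by charge the IAO charge, at B3LYP-D3(BJ)/def2-SVP. C9-C5 stands at 24% of its change in bond order at the transition state, and C9-C2 stands at 27% of its change in bond order. Let us put the two forming bonds side by side. The bond order of C9-C5 at the transition state, 0.26, and that of C9-C2, 0.28, are about the same. The blind forecast that C9-C5 would be further along than C9-C2 at the transition state stays open: the calculation does not settle it. The two forming bonds have made 26% of their change in bond order on average at the transition state, and this is an early transition state.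

Which partner gives electrons on the way there? Partner B has given up 0.13 e of charge at the transition state, and partner A has taken up 0.13 e of charge at the transition state.

From here on we talk about energies, and energies are given in electronic energy at ωB97M-V/def2-TZVP//B3LYP-D3(BJ)/def2-SVP in the gas phase, unless something else is named, and a barrier is counted from the complex of the two partners. Turning to the frontier orbitals, the gap from the HOMO of partner A to the LUMO of partner B at B3LYP-D3(BJ)/def2-SVP, 4.6 eV, is larger than the gap from the HOMO of partner B to the LUMO of partner A at B3LYP-D3(BJ)/def2-SVP, 4.1 eV. What does it cost to bend each partner into shape? We can read that straight off the two partners: the electronic distortion energy of partner A at B3LYP-D3(BJ)/def2-SVP in the gas phase, 0.3 kcal/mol, is smaller than that of partner B, 3.5 kcal/mol. Once they are bent, the calculation has an electronic interaction energy of -7.4 kcal/mol between the two distorted partners at the transition state at B3LYP-D3(BJ)/def2-SVP in the gas phase.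

So how high is the step? We arrive at a barrier in electronic energy above the complex of the two partners at ωB97M-V/def2-TZVP//B3LYP-D3(BJ)/def2-SVP in the gas phase that comes to 6.9 kcal/mol. The blind forecast of 10.0 kcal/mol for the barrier in electronic energy above the complex of the two partners at ωB97M-V/def2-TZVP//B3LYP-D3(BJ)/def2-SVP in the gas phase lies 3.1 kcal/mol over the calculated value. And where does the step end? The ring closes with a reaction energy of -62.9 kcal/mol in electronic energy between the minima at the two ends of the path at ωB97M-V/def2-TZVP//B3LYP-D3(BJ)/def2-SVP in the gas phase.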